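Start with what is drawn: `CO[C:5]#[CH:2].N#CCO[BH:1]OCC#N>>CO[C:5](=[CH2:2])[B:1](OCC#N)OCC#N`. C5 carries a methoxy group and is triply bonded to C2, which carries one hydrogen of its own. B1 carries H1 and two cyanomethoxy groups, each joined through oxygen. Two bonds form and one breaks: C5-B1 and C2-H1 are new, and B1-H1 is lost.

As drawn, from left to right, this step is a hydroboration of an alkyne by a free monomeric borane, boron and hydrogen adding to one side over four centres.

How high is the climb from the two separated molecules to the saddle point? And how much does that figure move with the kind of energy, the method and the solvent? One saddle point can be quoted in several ways, so a chemist planning this reaction needs to know which figure is meant.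

Energies are given in electronic energy at ωB97M-V/def2-TZVP//B3LYP-D3(BJ)/def2-SVP in the gas phase, unless something else is named, and a barrier is counted from the separated molecules. The starting figure for this step is a barrier of 24.6 kcal/mol in electronic energy above the separated molecules at ωB97M-V/def2-TZVP//B3LYP-D3(BJ)/def2-SVP in the gas phase.

Now stay with that method and change the kind of energy. Zero-point energy comes next, and the step stands at a barrier of 24.9 kcal/mol in electronic energy with zero-point energy above the separated molecules at ωB97M-V/def2-TZVP//B3LYP-D3(BJ)/def2-SVP in the gas phase. Enthalpy brings a barrier of 24.4 kcal/mol in enthalpy above the separated molecules at ωB97M-V/def2-TZVP//B3LYP-D3(BJ)/def2-SVP in the gas phase. The step then shows a barrier of 38.2 kcal/mol in free energy (harmonic, 1 atm) above the separated molecules at ωB97M-V/def2-TZVP//B3LYP-D3(BJ)/def2-SVP in the gas phase. With the low modes treated after Grimme, the calculation has a barrier of 38.3 kcal/mol in free energy (low modes after Grimme, 1 atm) above the separated molecules at ωB97M-V/def2-TZVP//B3LYP-D3(BJ)/def2-SVP in the gas phase.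

The standard state of a free energy for dissolved molecules is the fixed concentration at which each species is counted, in place of a fixed gas pressure. On that footing the harmonic treatment shows a barrier of 36.3 kcal/mol in free energy (harmonic, 1 M) above the separated molecules at ωB97M-V/def2-TZVP//B3LYP-D3(BJ)/def2-SVP in the gas phase. The low modes after Grimme show a barrier of 36.4 kcal/mol in free energy (low modes after Grimme, 1 M) above the separated molecules at ωB97M-V/def2-TZVP//B3LYP-D3(BJ)/def2-SVP in the gas phase.

Next, keep the structures and change only the method. With the saddle point and the minima on both sides kept as optimised at B3LYP-D3(BJ)/def2-SVP, the barrier in electronic energy above the separated molecules in the gas phase comes to 22.0 kcal/mol at B3LYP-D3(BJ)/def2-SVP, 27.7 kcal/mol at B3LYP-D3(BJ)/def2-TZVP, 22.2 kcal/mol at M06-2X/6-31G(d), 25.9 kcal/mol at ωB97X-D/def2-TZVP and 24.6 kcal/mol at ωB97M-V/def2-TZVP. Method by method, set against B3LYP-D3(BJ)/def2-SVP, B3LYP-D3(BJ)/def2-TZVP//B3LYP-D3(BJ)/def2-SVP raises the barrier, counted from the separated molecules, by 5.7 kcal/mol, both in electronic energy in the gas phase. Next, set against B3LYP-D3(BJ)/def2-SVP, M06-2X/6-31G(d)//B3LYP-D3(BJ)/def2-SVP moves the barrier, counted from the separated molecules, by 0.2 kcal/mol, which counts as about the same, both in electronic energy in the gas phase. Then set against B3LYP-D3(BJ)/def2-SVP, ωB97X-D/def2-TZVP//B3LYP-D3(BJ)/def2-SVP raises the barrier, counted from the separated molecules, by 3.9 kcal/mol, both in electronic energy in the gas phase.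

Solvent comes last, with two continuum models for each of two media. Going from the gas phase to a conductor-like polarizable continuum model of acetonitrile at B3LYP-D3(BJ)/def2-SVP, in electronic energy, raises the barrier, counted from the separated molecules, by 1.2 kcal/mol. With the second model, going from the gas phase to the SMD (solvation model based on density) continuum model of acetonitrile at B3LYP-D3(BJ)/def2-SVP, in electronic energy, moves the barrier, counted from the separated molecules, by 1.0 kcal/mol, which counts as about the same. For the other medium, going from the gas phase to a conductor-like polarizable continuum model of toluene at B3LYP-D3(BJ)/def2-SVP, in electronic energy, moves the barrier, counted from the separated molecules, by 0.6 kcal/mol, which counts as about the same. Its second model gives this: going from the gas phase to the SMD (solvation model based on density) continuum model of toluene at B3LYP-D3(BJ)/def2-SVP, in electronic energy, moves the barrier, counted from the separated molecules, by 0.1 kcal/mol, which counts as about the same.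

The step leads to `[CH2:2]=[C:5](OC)[B:1](OCC#N)OCC#N`, with boron and the methoxy group both on C5 and two hydrogens on C2. The step has a reaction energy in electronic energy between the minima at the two ends of the path at B3LYP-D3(BJ)/def2-SVP in the gas phase that comes to -55.4 kcal/mol. The calculation shows a reaction energy in electronic energy between the minima at the two ends of the path at ωB97M-V/def2-TZVP//B3LYP-D3(BJ)/def2-SVP in the gas phase that comes to -53.3 kcal/mol.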